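The bonds to be made and broken stand in the reaction as drawn: `O=C(C(F)(F)F)[C:5]1=[CH:1][CH:4]=[CH:3][CH2:8][S:7]1>>O=C(C(F)(F)F)[C:5](/[CH:1]=[CH:4]\[CH:3]=[CH2:8])=[S:7]`. S7-C8 is the one bond that breaks, and none forms between atoms that were apart. The six ring atoms S7, C5, C1, C4, C3 and C8 therefore open into a chain, and the double bonds shift along it. S7-C5 rises to a double bond. C4-C1 rises to a double bond. C8-C3 rises to a double bond. C1-C5 drops to a single bond. C3-C4 drops to a single bond. The drawn chain runs from C5 through C1, C4 and C3 to the methylene end C8, and S7 now stands on C5 alone as the thiocarbonyl sulfur. C5 carries the trifluoroacetyl group on both sides of the arrow.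

The step drawn here, read from left to right, is a six-electron ring opening of a 2H-thiopyran, in which the bond from sulfur to the saturated ring carbon breaks, to an open-chain thiocarbonyl compound with a cis middle double bond.

The geometries come from one level, B3LYP-D3(BJ)/def2-SVP: the saddle point and the minima on both sides were optimised there, and every other level discussed here is a single point on those structures. Two questions are open. How high does the saddle point stand above the ring, and where does the open chain lie? And how far do those two numbers differ from level to level while the structures stay put?

The setting, unless another is named: electronic energy, B3LYP-D3(BJ)/def2-SVP, the gas phase, with a barrier measured from the reactant at its lowest located minimum. For the ring opening, the calculation arrives at a barrier of 27.7 kcal/mol above the reactant at its lowest located minimum, in electronic energy at B3LYP-D3(BJ)/def2-SVP in the gas phase. Between the two ends of the step lies a 20.3 kcal/mol reaction energy between the reactant and the product, each at its lowest located minimum, in electronic energy at B3LYP-D3(BJ)/def2-SVP in the gas phase.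

Two of the remaining levels differ from B3LYP-D3(BJ)/def2-SVP in the basis set alone, and they come first. What does a change of basis set alone make of these two numbers?

The first of them brings a barrier of 28.4 kcal/mol above the reactant at its lowest located minimum, in electronic energy at B3LYP-D3(BJ)/6-31G(d)//B3LYP-D3(BJ)/def2-SVP in the gas phase. For the two ends of the step it gives a 20.5 kcal/mol reaction energy between the reactant and the product, each at its lowest located minimum, in electronic energy at B3LYP-D3(BJ)/6-31G(d)//B3LYP-D3(BJ)/def2-SVP in the gas phase. With B3LYP-D3(BJ)/def2-SVP as the reference, B3LYP-D3(BJ)/6-31G(d)//B3LYP-D3(BJ)/def2-SVP moves the barrier, counted from the reactant at its lowest located minimum, by no more than 0.7 kcal/mol, in electronic energy in the gas phase: the two values count as about the same.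

The second brings a barrier of 28.1 kcal/mol above the reactant at its lowest located minimum, in electronic energy at B3LYP-D3(BJ)/def2-TZVP//B3LYP-D3(BJ)/def2-SVP in the gas phase. Its entry for the two ends is a 20.4 kcal/mol reaction energy between the reactant and the product, each at its lowest located minimum, in electronic energy at B3LYP-D3(BJ)/def2-TZVP//B3LYP-D3(BJ)/def2-SVP in the gas phase. With B3LYP-D3(BJ)/def2-SVP as the reference, B3LYP-D3(BJ)/def2-TZVP//B3LYP-D3(BJ)/def2-SVP moves the barrier, counted from the reactant at its lowest located minimum, by no more than 0.4 kcal/mol, in electronic energy in the gas phase: the two values count as about the same.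

Three levels remain. What do they make of the same saddle point?

The first of the three places the ring opening at a barrier of 33.8 kcal/mol above the reactant at its lowest located minimum, in electronic energy at M06-2X/def2-TZVP//B3LYP-D3(BJ)/def2-SVP in the gas phase. Between the two ends it has a 25.0 kcal/mol reaction energy between the reactant and the product, each at its lowest located minimum, in electronic energy at M06-2X/def2-TZVP//B3LYP-D3(BJ)/def2-SVP in the gas phase. With B3LYP-D3(BJ)/def2-SVP as the reference, M06-2X/def2-TZVP//B3LYP-D3(BJ)/def2-SVP gives a barrier, counted from the reactant at its lowest located minimum, that is 6.1 kcal/mol higher, in electronic energy in the gas phase.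

Next comes a barrier of 34.6 kcal/mol above the reactant at its lowest located minimum, in electronic energy at ωB97M-V/def2-TZVP//B3LYP-D3(BJ)/def2-SVP in the gas phase. Beside it stands a 25.6 kcal/mol reaction energy between the reactant and the product, each at its lowest located minimum, in electronic energy at ωB97M-V/def2-TZVP//B3LYP-D3(BJ)/def2-SVP in the gas phase. With B3LYP-D3(BJ)/def2-SVP as the reference, ωB97M-V/def2-TZVP//B3LYP-D3(BJ)/def2-SVP gives a barrier, counted from the reactant at its lowest located minimum, that is 6.9 kcal/mol higher, in electronic energy in the gas phase.

The last of the three assigns the step a barrier of 32.9 kcal/mol above the reactant at its lowest located minimum, in electronic energy at ωB97X-D/6-311+G(d,p)//B3LYP-D3(BJ)/def2-SVP in the gas phase. The two ends stand apart by a 23.4 kcal/mol reaction energy between the reactant and the product, each at its lowest located minimum, in electronic energy at ωB97X-D/6-311+G(d,p)//B3LYP-D3(BJ)/def2-SVP in the gas phase. With B3LYP-D3(BJ)/def2-SVP as the reference, ωB97X-D/6-311+G(d,p)//B3LYP-D3(BJ)/def2-SVP gives a barrier, counted from the reactant at its lowest located minimum, that is 5.2 kcal/mol higher, in electronic energy in the gas phase.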